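A methyl group and a trifluoromethyl group sit on neighbouring carbons of the ring in this step, and every other substituent on the reacting carbons is hydrogen: `C[C@@H:9]1[C:4](C(F)(F)F)=[CH:6][CH2:2][S:7]1(=O)=O>>C/[CH:9]=[C:4](\C(F)(F)F)[CH:6]=[CH2:2].O=[S:7]=O`. As drawn, from left to right, this step is a cheletropic loss of sulfur dioxide from a 3-sulfolene to a diene.

The reactant is a five-membered ring of four carbons and one sulfur. Sulfur S7 bears two oxygens, each drawn with a double bond, and it is bonded to C9 on one side and to C2 on the other. C9 bears the methyl group and one hydrogen, and it is a stereocentre as drawn. C2 is a methylene carbon with two hydrogens and no other substituent. The two carbons on sulfur therefore differ: one is branched, the other is not. C4, the neighbour of C9, bears the trifluoromethyl group and no hydrogen. It is joined by a double bond to C6, which bears one hydrogen and is the neighbour of C2. The trifluoromethyl group thus stands on a carbon of the ring's alkene, directly next to the branched carbon on sulfur.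

Two bonds break in this step: C9-S7 and C2-S7. Sulfur leaves with its two oxygens as sulfur dioxide, and the ring is open. The four ring carbons stay linked as a chain in the order C9, C4, C6, C2. No pair of atoms that is unbonded in the reactant becomes bonded in the products. What changes along the chain is the order of its three carbon-carbon bonds: C9-C4 rises to a double bond, C6-C2 rises to a double bond, and C4-C6 drops to a single bond. The one double bond of the ring has thereby given way to the two double bonds of the diene. In the diene, C9 keeps its methyl group and its hydrogen and is the substituted end of the chain. C2, having lost its bond to sulfur, is the methylene end. C4 keeps the trifluoromethyl group on an inner carbon of the chain, and C6 keeps its hydrogen. The stereocentre at C9 is gone, and the drawn diene has a defined geometry at C9-C4 in its place.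

At B3LYP-D3(BJ)/def2-SVP in the gas phase: electronic energies, counted from the minimum at the reactant end of the path; a bond's progress is the share made of its change in Wiberg bond order between the path's two ends. The step has a barrier of 20.4 kcal/mol and a reaction energy of +2.9 kcal/mol. The saddle point in numbers: C9-S7 2.32 Å (bond order 0.33) and C2-S7 2.35 Å (bond order 0.32). 56%: so far, on the mean, the two breaking bonds have come at the saddle point; over 408 steps of the class, computed alike, the median is 54%, and the middle eight tenths run from 50% to 58%: this step lies inside that span. Of these steps the half with a reaction energy of +1.1 kcal/mol or under has its saddle points at a median of 54%, the other half at 55%: in this class the two halves do not part clearly; this step is of the half with the higher reaction energies. Beside two other classes computed alike, from the most downhill on, each with its median reaction energy and the median of how far the bonds have come at its saddle points: a 1,3-dipolar cycloaddition of a nitrile ylide to an alkyne, 46 steps: -91.5 kcal/mol, 16%; a cycloreversion of a primary ozonide to a carbonyl oxide and a carbonyl compound, 32 steps: -10.1 kcal/mol, 54%; this step's class, 408 steps: +1.1 kcal/mol, 54%. On the same geometries the more reliable ωB97M-V/def2-TZVP gives this step a barrier of 33.5 kcal/mol and a reaction energy of +14.6 kcal/mol. At ωB97M-V/def2-TZVP the median reaction energy for this step's class would be about +14 kcal/mol in place of +1.1 kcal/mol.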